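`CO[B:3](OC)[C@@H:6]1[CH:2]=[CH:5][C:8](C2CC2)=[CH:4]1`

Notes to self on this one. B3 carries two methoxy groups and sits on C6, a ring carbon that bears one hydrogen. The ring has five atoms, all carbon. C2 is the ring neighbour of C6 that boron goes to, and it bears one hydrogen as well. In the drawing C2 is double-bonded to C5, and C8 to C4. The cyclopropyl group stands on C8, so neither C6 nor C2 bears it. The reaction as drawn: `CO[B:3](OC)[C@@H:6]1[CH:2]=[CH:5][C:8](C2CC2)=[CH:4]1>>CO[B:3](OC)[C@H:2]1[CH:6]=[CH:4][C:8](C2CC2)=[CH:5]1`. B3-C2 forms and B3-C6 breaks. In the same step C6-C4 rises to a double bond, C5-C8 rises to a double bond, C2-C5 drops to a single bond and C8-C4 drops to a single bond.

The step drawn here, read from left to right, is a [1,5]-sigmatropic shift of a boryl group around a cyclopentadiene ring. The two sides of this step are mirror images of one molecule, which a drawing without stereo marks does not show: the step is degenerate.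

The forecaster pictured boron bridging C2 and C6 through its vacant p orbital, and it expected a single transition state with no intermediate. The forecaster reasoned that the oxygen lone pairs of the methoxy groups would feed that orbital and push the barrier up. The ring should keep C2 close to boron, so the forecaster expected the shift to remain accessible. The forecaster reasoned that the two ends would be near mirror images, so it expected a central transition state with the two bonds to boron changing together.

Conventions come next. What follows is electronic energy at B3LYP-D3(BJ)/def2-SVP in the gas phase wherever nothing else is named, with each barrier counted from the minimum at the reactant end of the path. The charges are IAO charges and the bond orders are of Wiberg's kind, in the IAO basis.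

Take B3-C2 and B3-C6 on the climb: 2% into the stretch of the path in which the bonds change, the electronic energy at B3LYP-D3(BJ)/def2-SVP in the gas phase stands at 2.6 kcal/mol above the minimum at the reactant end of the path; B3-C2 is 2.28 Å long (bond order 0.10), B3-C6 is 1.61 Å long (0.84).

Where does the transition state lie? The transition state lies at 48% of the stretch of the path in which the bonds change. What do B3-C2 and B3-C6 look like there? 48% into the stretch of the path in which the bonds change, the electronic energy at B3LYP-D3(BJ)/def2-SVP in the gas phase stands at 14.0 kcal/mol above the minimum at the reactant end of the path; B3-C2 is 1.80 Å long (bond order 0.50), B3-C6 is 1.81 Å long (0.49). The blind forecast that the transition state would be central holds: judged by how far the bond changes have come at the transition state, 50% on average (under 40% early, over 60% late), the transition state is central; the per cent of the stretch says where it lies on the way, which is another measure.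

How high is the saddle? The climb comes out as a barrier in electronic energy above the minimum at the reactant end of the path at ωB97M-V/def2-TZVP//B3LYP-D3(BJ)/def2-SVP in the gas phase that comes to 14.5 kcal/mol. The path itself shows a barrier in electronic energy above the minimum at the reactant end of the path at B3LYP-D3(BJ)/def2-SVP in the gas phase that comes to 14.0 kcal/mol. The blind forecast of 20.0 kcal/mol for the barrier in electronic energy above the minimum at the reactant end of the path at B3LYP-D3(BJ)/def2-SVP in the gas phase was 6.0 kcal/mol too high.

Now the two bonds to boron. B3-C2 is half changed at 46% of the stretch of the path in which the bonds change; B3-C6 is half changed at 49% of that stretch. Concerning their sequence, the blind forecast that the two bonds would change together along the path is left without a verdict here. As for the shape of the path, the forecast that the path would run in one stage holds: the path runs in one stage.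

Beyond the saddle, look again at B3-C2 and B3-C6: 99% into the stretch of the path in which the bonds change, the electronic energy at B3LYP-D3(BJ)/def2-SVP in the gas phase stands at 2.6 kcal/mol above the minimum at the reactant end of the path; B3-C2 is 1.61 Å long (bond order 0.84), B3-C6 is 2.31 Å long (0.09).

The point at 99% of that stretch is not the path's end: its energy stands 2.9 kcal/mol above the minimum at the product end of the path. The calculation gives a -0.3 kcal/mol reaction energy in electronic energy between the minima at the two ends of the path at B3LYP-D3(BJ)/def2-SVP in the gas phase.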